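`CO[C:8]([CH:5]=[CH2:2])=[CH2:7].O=C[C:3](Cl)=[CH2:1]`

Two carbon-carbon bonds have to be made: C2-C1 forms between a methylene end of the diene and the methylene end of the alkene, and C7-C3 forms between the other diene end and the substituted alkene carbon. No bond breaks outright. The remaining changes are a shift of double bonds: C2-C5 drops to a single bond, C8-C7 drops to a single bond, C1-C3 drops to a single bond, and C5-C8 rises to a double bond.

The diene is `CO[C:8]([CH:5]=[CH2:2])=[CH2:7]`, a chain of four carbons with two conjugated double bonds. C2 and C7 are its methylene ends. Of its two inner carbons, C5 carries one hydrogen and C8 carries the methoxy group, whose oxygen is bonded directly to that carbon. The alkene is `O=C[C:3](Cl)=[CH2:1]`, an unsaturated aldehyde. Its C1 is a plain methylene end, while C3 has no hydrogen and carries both a chlorine atom and the aldehyde group.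

At the transition state the reacting atoms form a ring of six atoms, on an endo path with the diene s-cis. Going round, that ring runs C2, C1, C3, C7, C8, C5.

The product is `CO[C:8]1=[CH:5][CH2:2][CH2:1][C@@:3](Cl)(C=O)[CH2:7]1`, a cyclohexene. Its one ring double bond lies between C5 and C8, and the methoxy group remains on C8, so this end of the ring is an enol ether. C2 and C1 are now neighbouring ring methylenes. C3 is a ring carbon bonded to C1, C7, the chlorine atom and the aldehyde group, and it is the one stereocentre of the product, drawn as a single configuration. The ring methylene C7 stands between C3 and C8, so the carbon with the chlorine and the carbon with the methoxy group are separated by one ring atom.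

A card of this reaction's class is counted over 43 reactions that we have computed ourselves, each with a path that joins its two ends; each is, as drawn, a Diels-Alder reaction; all of them are computed here along the path that puts the dienophile's carbonyl, cyano or nitro group endo (under the diene, towards its two inner carbons) and places the carbon that bears it 1,3 to the diene's substituted carbon on the new ring, and pair a 2-substituted open-chain diene with a 1,1-disubstituted alkene. At ωB97M-V/def2-TZVP//B3LYP-D3(BJ)/def2-SVP in the gas phase, all energies are electronic; a barrier counts from the separated molecules. The card's median barrier is 16.9 kcal/mol, and eight of ten of its barriers lie between 14.4 kcal/mol and 19.2 kcal/mol. How far such an estimate carries, the members show: left out in turn and given the median of the others, they are missed by 1.6 kcal/mol on the mean; for 63% of them the estimate lies within two kcal/mol. Made without this reaction, the estimate is 17.0 kcal/mol. The barrier from the calculation itself is 16.8 kcal/mol. This barrier lies inside the span in which eight of ten of the card's barriers lie. At 0.2 kcal/mol too high, the estimate's miss is smaller than the card's mean error of 1.6 kcal/mol. At the saddle point, for C2-C1 the card's middle eight tenths run from 1.98 Å to 2.11 Å, the card's estimate is 2.04 Å, the calculated length 1.97 Å; for C7-C3 the card's middle eight tenths run from 2.44 Å to 2.68 Å, the card's estimate is 2.54 Å, the calculated length 2.66 Å. By how far its bonds have changed, this is an early transition state.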